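What has to be made and broken, label by label, in `CC[S:3]([CH2:2][CH3:6])=[N:4]S(=O)(=O)c1ccc(F)cc1>>[CH2:6]=[CH2:2].CC[S:3][NH:4]S(=O)(=O)c1ccc(F)cc1`? As drawn, from left to right, this step is a syn elimination of a sulfilimine over five centres, the nitrogen taking the beta hydrogen, giving an alkene and a sulfenamide. You make one bond, H6-N4, and you break two, H6-C6 and C2-S3. What is the molecule on the left? Start at S3, which carries two ethyl groups and a double bond to N4. Take the ethyl group with the labels: C2 is its methylene carbon, bonded to S3, and C6 is its methyl carbon, bearing H6. Now walk the other way from S3. Beyond N4 you reach a sulfonyl group, and the sulfur of that group bears a benzene ring with a fluorine para to it. What happens to the named atoms? H6 passes from C6 to N4. C6-C2 rises to a double bond, and these two carbons leave as ethene. And what is the molecule on the right? You find S3 with one ethyl group and a single bond to N4, and you find N4 bearing the former H6 and the sulfonyl group. Count the neighbours and you see the change at each heteroatom: S3 has three in the reactant and two in the sulfenamide, while N4 has two in the reactant and three in the sulfenamide. One level serves throughout, B3LYP-D3(BJ)/def2-SVP, and the energies are electronic; no structure was relaxed in a solvent model: each such model acts on the gas-phase geometries as they are; every barrier is taken from the reactant at its lowest located minimum. The barrier of this step is 23.2 kcal/mol in the gas phase, 25.4 kcal/mol in a conductor-like polarizable continuum model of toluene, a shift of +2.2 kcal/mol with the change of medium. In the class as counted, 95 steps, the same change of medium shifts the barrier by +1.9 kcal/mol in the median, and by +0.7 kcal/mol to +2.5 kcal/mol in eight of ten; this step belongs to those counted and lies within that span. Should a further step of the class come up, to get the barrier in the conductor-like model of toluene, add 1.9 kcal/mol to the one in the gas phase; the margin that goes with the estimate is 1.2 kcal/mol, the farthest that the span runs from its median; the margin is as wide as the shift scatters in the class and says nothing of a model's accuracy; at 1.2 kcal/mol the margin is over half of the median's 1.9 kcal/mol: the rule says which way the barrier shifts rather than how far. For the step at hand, 23.2 kcal/mol plus 1.9 kcal/mol gives 25.1 kcal/mol; in the conductor-like model of toluene the calculation finds 25.4 kcal/mol, and that leaves 0.3 kcal/mol, inside the margin; the barrier in the gas phase, left as it is, lies 2.2 kcal/mol from the value computed in the conductor-like model of toluene. With the geometries unchanged, a better level, ωB97M-V/def2-TZVP, gives this step a gas-phase barrier of 34.8 kcal/mol.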